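Which bonds does this step make, and what sits on the atoms that make them?

Begin with the groups as drawn in `C/[N+:2]([CH2-:1])=[CH:3]\C#N.CC(=O)[C:8](C)=[CH2:5]>>CC(=O)[C@:8]1(C)[CH2:1][N:2](C)[C@H:3](C#N)[CH2:5]1`: a cyano group and a hydrogen sit on C3, a methyl group sits next to it on N2, an acetyl group and a methyl group sit on C8, and C1 and C5 are methylene carbons.

As drawn, from left to right, this step is a 1,3-dipolar cycloaddition of an azomethine ylide to an alkene.

On the left stand two molecules. The ylide `[CH2-:1]/[N+:2](C)=[CH:3]/C#N` is a chain of three reacting atoms, C1, N2 and C3, with a formal negative charge on C1, a formal positive charge on N2, and a double bond from that nitrogen to the carbon bearing the cyano group. The alkene `[CH2:5]=[C:8](C)C(C)=O` is a methyl ketone whose double bond, C5-C8, joins a methylene end to the carbon bearing the acetyl group.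

On the right stands one molecule, `CC(=O)[C@@:8]1(C)[CH2:5][C@@H:3](C#N)[N:2](C)[CH2:1]1`, a pyrrolidine: a saturated ring of five atoms, one of them nitrogen. Two bonds form. C3-C5 joins the cyano-bearing carbon of the ylide to the methylene end of the alkene, and C1-C8 joins the methylene carbon of the ylide to the acetyl-bearing carbon of the alkene. C5-C8 drops to a single bond. The carbon-nitrogen double bond of the ylide is a single bond in the product, and both formal charges are gone. C3 and C8 are stereocentres in the product, each drawn with a defined configuration.

For both reaction energies the reactant side's energy is taken off the product side's: a difference between the separate, relaxed molecules of the two sides; geometries, harmonic frequencies and energies are all computed at B3LYP-D3(BJ)/def2-SVP in the gas phase; in this class two molecules become one; free energies are for ideal gases at 298.15 K, each species at 1 atm. In electronic energy the reaction energy is -53.0 kcal/mol, in free energy -34.4 kcal/mol: this step's correction comes to +18.6 kcal/mol. +15.1 kcal/mol is the entropy term by itself: two freely moving molecules have become one, which trades translation and rotation for vibration; the rest of the correction, +3.5 kcal/mol, is zero-point energy and thermal enthalpy. Class aside, over 22,021 computed steps in which two molecules become one, none larger than 28 non-hydrogen atoms, the corrections have their median at +18.1 kcal/mol; +16.1 kcal/mol to +19.7 kcal/mol holds four in five; where no class is known, add 18.1 kcal/mol to the electronic reaction energy and keep a margin of 2.0 kcal/mol. The margin is too narrow for some kinds of joining, though, whose correction is only about 15 kcal/mol. Narrowed to this class (449 counted steps) the median correction is +18.7 kcal/mol and four in five fall between +17.6 kcal/mol and +19.7 kcal/mol; this step's own correction lies inside that range. The reaction energy in free energy of a further step of this class is estimated by its electronic reaction energy plus 18.7 kcal/mol, the margin being 1.1 kcal/mol, as far as that range reaches from the median; it is the correction's spread that the margin measures: how accurate the reaction energy is at this level is another matter. Worked on this step, the rule by the count of molecules gives -34.9 kcal/mol; computed: -34.4 kcal/mol; 0.5 kcal/mol apart, inside the count's margin of 2.0 kcal/mol. The class's rule yields -53.0 kcal/mol plus 18.7 kcal/mol, that is -34.3 kcal/mol, and leaves 0.1 kcal/mol to the computed -34.4 kcal/mol: inside the class's margin of 1.1 kcal/mol; on this step the class's rule is the closer of the two. With the geometries unchanged, a better level, ωB97M-V/def2-TZVP, gives this step an electronic reaction energy of -61.0 kcal/mol.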